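What did the forecaster have in front of it? It had two structures, the bonds that change, the level, the medium and the question. It had no number from the calculation: no energy, no length, no bond order. Partner A is `O=[C:7]=[CH:4]F`, which bears C4 and C7, and partner B is `CC(C)(C)C[CH:1]=[O:5]`, which bears C1 and O5. In partner A, C4 bears the fluorine and a hydrogen and is doubly bonded to C7, and C7 is doubly bonded to an oxygen of its own. In partner B, C1 bears a hydrogen and a methylene link to a tert-butyl group, and it is doubly bonded to O5. The product is drawn with a four-membered ring. Two bonds form, C4-C1 and C7-O5. C4-C7 drops to a single bond, and so does C1-O5. The drawing leaves open everything that needs a number: how the two new bonds share the work, and how high the climb is.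

The forecaster reasoned that O5 would attack C7 and that the carbon-carbon bond would form much later. It thought that the fluorine on C4 would make C7 more electrophilic. The forecaster expected C7-O5 to be the advanced bond at the saddle point and C4-C1 to stay long. It argued that the aldehyde oxygen would be only a weak nucleophile. The forecaster reasoned that the carbon-carbon bond would have to form across a twisted arrangement. These two points should keep the barrier up, and the fluorine should bring it down somewhat. It expected a moderately exothermic step. The forecaster concluded that the transition state would sit in the middle of the coordinate, neither clearly early nor late.

What has to be known first is the geometry of the saddle point. The optimised structure has C4-C1 at 2.48 Å at the transition state. The forecast of 2.30 Å for C4-C1 is 0.18 Å shorter than the calculated value. For the bond to O5, the same structure has C7-O5 at 1.55 Å. The forecast of 1.82 Å for C7-O5 is 0.27 Å longer than the calculated value. What are these distances to be compared with? For comparison, the calculation has C4-C1 at 1.54 Å at the product end of the path and C7-O5 at 1.37 Å.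

How much bond is there at those distances? That question needs a definition: by bond order is meant the Wiberg bond order in the IAO basis, by charge the IAO charge, at B3LYP-D3(BJ)/def2-SVP. The calculation finds a C4-C1 bond order of 0.31 at the transition state and a C7-O5 bond order of 0.66. The drawn double bonds carry a C4-C7 bond order of 1.31 and a C1-O5 bond order of 1.32. C4-C1 has covered 32% of the way to its product bond order, and C7-O5 has covered 63% of the way to its product bond order. The two forming bonds have made 48% of their change in bond order on average. Where on the path does that place the saddle point? The blind forecast that the transition state would be central holds: the transition state is central. Which of the two forming bonds moves ahead? Along the path C4-C1 lags behind C7-O5. How many stages does the path have? Along the path the bonds change in one stage, with a synchronicity of 0.68 at the transition state. What of the charge between the partners? Partner B has given up 0.16 e of charge at the transition state, and partner A has taken up 0.16 e of charge at the transition state.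

Energies come next, and a sceptic wants the terms settled beforehand: what follows is enthalpy at PBE0-D3(BJ)/def2-SVP on geometries from B3LYP-D3(BJ)/def2-SVP in the gas phase wherever nothing else is named, with each barrier counted from the complex of the two partners. What does the whole step deliver? The balance is a reaction energy in enthalpy between the minima at the two ends of the path at PBE0-D3(BJ)/def2-SVP//B3LYP-D3(BJ)/def2-SVP in the gas phase that comes to -40.6 kcal/mol. And what does the climb cost? The first item on the bill is 27.0 kcal/mol of electronic energy to distort partner A into its transition-state shape at B3LYP-D3(BJ)/def2-SVP in the gas phase. The second is 8.1 kcal/mol of electronic energy to distort partner B into its transition-state shape at B3LYP-D3(BJ)/def2-SVP in the gas phase. Against these stands an electronic interaction energy of -22.3 kcal/mol between the two distorted partners at the transition state at B3LYP-D3(BJ)/def2-SVP in the gas phase. The 27.0 kcal/mol of electronic energy to distort partner A, the 8.1 kcal/mol of electronic energy to distort partner B and the electronic interaction energy of -22.3 kcal/mol between them add up to the barrier of 12.8 kcal/mol in electronic energy above the separated molecules at B3LYP-D3(BJ)/def2-SVP in the gas phase. One question stays open: how high is the climb that the reacting pair must make? The calculation settles on a barrier of 15.9 kcal/mol in enthalpy above the complex of the two partners at PBE0-D3(BJ)/def2-SVP//B3LYP-D3(BJ)/def2-SVP in the gas phase. The blind forecast of 27.0 kcal/mol for the barrier in enthalpy above the complex of the two partners at PBE0-D3(BJ)/def2-SVP//B3LYP-D3(BJ)/def2-SVP in the gas phase lies 11.1 kcal/mol over the calculated value.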